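Start with what sits on the reacting atoms in `[H]/N=[C:7](\N)[O:5][CH:4]=[C:3](C)C`. C7 carries an imine nitrogen and an amino group, and it is tied through O5 to an enol ether. O5 is bonded to C4, which bears one hydrogen. C4 is doubly bonded to C3, and C3 carries two methyl groups. In the product `[H]/N=[C:7](\N)[C:3](C)(C)[CH:4]=[O:5]` the same C7 stands on C3, which is now a carbon with four carbon neighbours, and C4 has become an aldehyde carbon.

The bookkeeping is short. C7-C3 forms. C7-O5 breaks. C3-C4 drops to a single bond, and C4-O5 rises to a double bond. The four atoms C7, O5, C4 and C3 make up the ring of four atoms at the transition state, so the amidine carbon has to swing from one end of the three-atom unit to the other.

What would one expect from the drawing alone? The forecaster reasoned that a four-centre shift of this kind should be electronically costly for a plain hydrocarbon. It reasoned that C7 with its two nitrogens would be electrophilic and that C3 would be nucleophilic, so that the transition state could take on charge-separated character. The forecaster thought that this polarisation would make the shift cheaper, but that full charge separation in the gas phase would be expensive. The forecaster concluded that the step should stay a single event with no intermediate plateau. It expected the breaking and the making of the two bonds to go to a like extent, with neither in the lead. The forecaster argued that trading the carbon-carbon double bond for a carbon-oxygen double bond would release energy, and that this should keep the transition state from coming late, so it expected a place midway. The barrier was expected to stand below that of a forbidden hydrocarbon shift.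

Now to the calculation, with two conventions stated once. For the energies, barriers are counted from the minimum at the reactant end of the path; unless something else is named they are given in electronic energy, in the gas phase, at B3LYP-D3(BJ)/def2-SVP. For the bonds, the bond orders are of Wiberg's kind, in the IAO basis and the charges are IAO charges.

The place to look at the start is the distance from C7 to its two partners, O5 and C3. 1% into the stretch of the path in which the bonds change, the electronic energy at B3LYP-D3(BJ)/def2-SVP in the gas phase stands at 31.2 kcal/mol above the minimum at the reactant end of the path; C7-C3 is 2.72 Å long (bond order 0.01), C7-O5 is 1.45 Å long (0.90).

How high is the top of the path? The computed profile has a barrier in electronic energy above the minimum at the reactant end of the path at B3LYP-D3(BJ)/def2-SVP in the gas phase that comes to 73.5 kcal/mol. A single-point energy on the same geometry yields a barrier in electronic energy above the minimum at the reactant end of the path at ωB97M-V/def2-TZVP//B3LYP-D3(BJ)/def2-SVP in the gas phase that comes to 76.3 kcal/mol. Set against that number, the blind forecast of 42.0 kcal/mol for the barrier in electronic energy above the minimum at the reactant end of the path at B3LYP-D3(BJ)/def2-SVP in the gas phase lies 31.5 kcal/mol under the calculated value.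

Where along the path does this top stand? The transition state comes at 30% of the stretch of the path in which the bonds change. On its position, the blind forecast that the transition state would be central holds: judged by how far the bond changes have come, the transition state is central.

The next thing to ask is which of the two bonds at C7 carries the change there. At the transition state, C7-O5 is further along than C7-C3. The midpoints of the two changes can be located as well: C7-O5 is half changed at 22% of the stretch of the path in which the bonds change, and C7-C3 is half changed at 71% of that stretch. As to the sequence, the blind forecast that the two bonds would change together along the path does not hold: along the path C7-C3 lags behind C7-O5.

Beyond the top, the thing to watch is C7 on its way to C3, with O5 now part of the aldehyde end. 74% into the stretch of the path in which the bonds change, the electronic energy at B3LYP-D3(BJ)/def2-SVP in the gas phase stands at 46.3 kcal/mol above the minimum at the reactant end of the path; C7-C3 is 2.10 Å long (bond order 0.52), C7-O5 is 2.51 Å long (0.06).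

What remains is the shape of the whole profile. The blind forecast that the path would run in one stage holds: the path runs in one stage.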